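Start with what sits where on the two partners. Here is the step as drawn: `C/[N+:3]([O-:1])=[CH:4]/C1CC1.CO[C:5]#[CH:8]>>CO[C:5]1=[CH:8][O:1][N:3](C)[C@@H:4]1C1CC1`. In the nitrone, N3 carries a methyl group and O1, and it is double-bonded to C4, which carries a cyclopropyl ring and one hydrogen. In the alkyne, C5 carries the methoxy group and C8 carries a hydrogen. On the right of the arrow, C4 is bonded to the methoxy-bearing C5 and O1 is bonded to the hydrogen-bearing C8, so a five-membered ring has closed. Two bonds form, C4-C5 and O1-C8, while C4-N3 drops to a single bond and C5-C8 drops from a triple to a double bond. As drawn, from left to right, this step is a 1,3-dipolar cycloaddition of a nitrone to an alkyne.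

Before I quote anyone a barrier for this, I want answers to a few plain questions. How high is the pass? Where does the count start? And how much does the figure move if the method changes while the structures stay put?

Here the level is ωB97M-V/def2-TZVP//B3LYP-D3(BJ)/def2-SVP in the gas phase, energies are told in electronic energy and a barrier is measured from the separated molecules, save where something else is named. The calculation gives a 14.2 kcal/mol barrier in electronic energy above the separated molecules at ωB97M-V/def2-TZVP//B3LYP-D3(BJ)/def2-SVP in the gas phase.

The same saddle point also carries a 20.1 kcal/mol barrier in electronic energy above the complex of the two partners at ωB97M-V/def2-TZVP//B3LYP-D3(BJ)/def2-SVP in the gas phase. A look at the geometry's own method puts the gap between the two zeros in plain figures. Counted from the complex of the two partners the barrier in electronic energy at B3LYP-D3(BJ)/def2-SVP in the gas phase is 7.8 kcal/mol higher than counted from the separated molecules. One caution: in a basis of this size each partner borrows the other's basis functions once the two are close, which lowers the complex and the transition state by a few kcal/mol against the separated molecules (basis-set superposition).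

Now hold the structures fixed and turn to the method alone. Level after level on the same structures (the saddle point and the minima on both sides, from B3LYP-D3(BJ)/def2-SVP), the barrier in electronic energy above the separated molecules in the gas phase reads 9.2 kcal/mol at B3LYP-D3(BJ)/def2-SVP, 8.1 kcal/mol at PBE0-D3(BJ)/def2-SVP, 11.7 kcal/mol at ωB97X-D/def2-SVP and 14.2 kcal/mol at ωB97M-V/def2-TZVP. I like to see each shift spelled out on its own, starting with the first of the two double-zeta alternatives. Set against B3LYP-D3(BJ)/def2-SVP, PBE0-D3(BJ)/def2-SVP//B3LYP-D3(BJ)/def2-SVP lowers the barrier, counted from the separated molecules, by 1.1 kcal/mol; both barriers are in electronic energy in the gas phase. Then comes the other one. Set against B3LYP-D3(BJ)/def2-SVP, ωB97X-D/def2-SVP//B3LYP-D3(BJ)/def2-SVP raises the barrier, counted from the separated molecules, by 2.5 kcal/mol; both barriers are in electronic energy in the gas phase.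

What remains is where the step leads, once the ring is closed. The path shows a -44.0 kcal/mol reaction energy in electronic energy between the minima at the two ends of the path at B3LYP-D3(BJ)/def2-SVP in the gas phase. The calculation also reports a -47.1 kcal/mol reaction energy in electronic energy between the minima at the two ends of the path at ωB97M-V/def2-TZVP//B3LYP-D3(BJ)/def2-SVP in the gas phase.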